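Which barrier and which transition state belong to the step `CS[C:4](=[S:5])[O:9][C@H:8](C(C)(C)C)[CH2:7][N+](=O)[O-]>>CS[C:4]([SH:5])=[O:9].CC(C)(C)/[CH:8]=[CH:7]/[N+](=O)[O-]`?

The forecaster pictured the sulfur S5 reaching back across a six-membered ring to pull H7 off C7, with C8-O9 cleaving in the same movement. The step drawn here, read from left to right, is a Chugaev elimination.

The drawing fixes the atoms. C4 carries S5, a methylsulfanyl group and O9, and O9 links C4 to C8. C8 bears a tert-butyl group, and C7 bears the nitro group along with H7. H7 must leave C7 and end on S5, so H7-S5 forms and H7-C7 breaks. C8-O9 breaks as well. C7-C8 rises to a double bond, O9-C4 rises to a double bond, and C4-S5 drops to a single bond. The products are the alkene `CC(C)(C)/[CH:8]=[CH:7]/[N+](=O)[O-]` and `CS[C:4](=[O:9])[SH:5]`, which carries the former H7 on S5.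

The forecaster reasoned that the nitro group on C7 would make H7 acidic and would stabilize negative charge at C7. It expected proton transfer to S5 to run ahead of the cleavage of C8-O9. It also expected both that stabilization and the conjugation of the new alkene with the nitro group to lower the barrier relative to a plain alkyl case. The forecaster thought the soft, weakly basic sulfur would take the proton with some reluctance. The ring would also have to pucker. The forecaster concluded that these costs would offset part of the gain. For the geometry, the forecaster expected H7-C7 to be stretched well past its normal length. It expected C8-O9 to be clearly elongated but less advanced than the proton transfer. The forecaster judged that advanced proton transfer and moderate cleavage would place the transition state centrally.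

Now the calculation, bond by bond, starting with the carbon-hydrogen bond. The path opens with H7-C7 at 1.09 Å at the reactant end of the path and reaches H7-C7 at 1.31 Å at the transition state. The forecast of 1.42 Å for H7-C7 is 0.11 Å longer than the calculated value.

The carbon-oxygen bond runs from C8-O9 at 1.45 Å at the reactant end of the path to C8-O9 at 2.03 Å at the transition state. As for this bond, the forecast of 1.95 Å for C8-O9 is 0.08 Å shorter than the calculated value and counts as a hit.

The new bond to sulfur shows H7-S5 at 1.69 Å and closes with H7-S5 at 1.35 Å at the product end of the path. The reacting atoms form a ring of six atoms, with an angle H7-C7-C8-O9 of 21° at the transition state.

How far has each bond come? For this question, charges are IAO charges and bond orders are Wiberg bond orders in the IAO basis, at B3LYP-D3(BJ)/def2-SVP. The forming bond to sulfur has a bond order of 0.42 for H7-S5 at the transition state. The bond order of C8-O9 at the transition state, 0.33, is smaller than that of H7-C7, 0.49. The remaining three bonds of the ring show a bond order of 1.28 for C7-C8 at the transition state, a bond order of 1.51 for O9-C4 and a bond order of 1.25 for C4-S5.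

The two heteroatoms of the ring can be read along the path as well. The oxygen appears as O9 with a charge of -0.30 e at the reactant end of the path and O9 with a charge of -0.42 e at the transition state. The sulfur appears as S5 with a charge of -0.19 e at the reactant end of the path and S5 with a charge of -0.15 e at the transition state.

The path has a single stage. H7-S5 has made 43% of its change in bond order at the transition state, and H7-C7 has made 46% of its change in bond order. At the transition state, H7-C7 and H7-S5 are about equally far along. C8-O9 has made 63% of its change in bond order at the transition state. The blind forecast that proton transfer would run ahead of the cleavage of C8-O9 does not hold. The three forming and breaking bonds have made 50% of their change in bond order on average, and the calculation has a synchronicity of 0.88 at the transition state. The blind forecast that the transition state would be central holds: the saddle point is central.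

That leaves the energies of the step. Unless something else is named, an energy here is an electronic energy at ωB97M-V/def2-TZVP on geometries from B3LYP-D3(BJ)/def2-SVP in the gas phase, and a barrier is counted from the reactant at its lowest located minimum. For the step as a whole the calculation has a reaction energy in electronic energy between the separate, relaxed molecules of the two sides at ωB97M-V/def2-TZVP//B3LYP-D3(BJ)/def2-SVP in the gas phase that comes to 12.0 kcal/mol. The climb to the saddle point comes out as a barrier in electronic energy above the reactant at its lowest located minimum at ωB97M-V/def2-TZVP//B3LYP-D3(BJ)/def2-SVP in the gas phase that comes to 38.8 kcal/mol. The blind forecast of 27.0 kcal/mol for the barrier in electronic energy above the reactant at its lowest located minimum at ωB97M-V/def2-TZVP//B3LYP-D3(BJ)/def2-SVP in the gas phase lies 11.8 kcal/mol under the calculated value.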